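The reacting end of the alkyne in `Brc1ccc(C[C:8]#[CH:9])cc1.Cl[B:2](Cl)[Cl:3]>>Cl[B:2](Cl)/[C:8](Cc1ccc(Br)cc1)=[CH:9]\[Cl:3]` has a hydrogen on C9 and a methylene on C8, and that methylene links C8 to a benzene ring with a bromine at the para position. As drawn, from left to right, this step is a haloboration of an alkyne, boron and the halogen adding to one side over four centres. C8 and C9 are the two carbons of a terminal alkyne, with C9 at the open end. The partner is boron trichloride, in which B2 is bonded to three chlorine atoms, Cl3 among them. Two bonds form in the step and one breaks. C8-B2 forms, which places boron on the inner alkyne carbon. Cl3 passes from B2 to C9: B2-Cl3 breaks and C9-Cl3 forms. The C8-C9 link is drawn triple on the left and double on the right. In the product, C8 carries the dichloroboryl group and the methylene, while C9 carries Cl3 and a hydrogen. The drawing has B2 and Cl3 cis across the double bond, and the hydrogen cis to the methylene. One level serves throughout, B3LYP-D3(BJ)/def2-SVP, and the energies are electronic; the geometries are those optimised in the gas phase, and a solvent model enters by single-point energies on them; every barrier is taken from the separated molecules. This step's barrier is 12.9 kcal/mol in the gas phase and 11.1 kcal/mol in a conductor-like polarizable continuum model of toluene, and the shift is -1.8 kcal/mol. Looking at all 87 counted steps of this class, this change of medium moves the barrier by -1.9 kcal/mol in the median; -3.0 kcal/mol to -0.9 kcal/mol covers eight of ten steps; this step belongs to those counted and lies within that span. Should a further step of the class come up, its barrier in the gas phase less 1.9 kcal/mol stands for the one in the conductor-like model of toluene, plus or minus 1.1 kcal/mol (so far does the span reach from its median); what the margin covers is the shift's spread among the counted steps, not a model's error; at 1.1 kcal/mol the margin is over half of the median's 1.9 kcal/mol: the rule says which way the barrier shifts rather than how far. Worked through for this step, 12.9 kcal/mol less 1.9 kcal/mol equals 11.0 kcal/mol; computed in the conductor-like model of toluene, the barrier is 11.1 kcal/mol, and that leaves 0.1 kcal/mol, inside the margin; with nothing taken off the gap would be 1.8 kcal/mol.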